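How high is the barrier of this step, and which of its numbers should I quote?

Look at the drawing first: `CC(=O)O/[C:3](=[CH:7]\CCC[CH:8]=[CH2:4])[CH:5]=[CH2:6]>>CC(=O)O[C:3]1=[CH:5][CH2:6][CH2:4][C@H:8]2CCC[C@@H:7]21`. C3 carries the ester group through an oxygen and sits between C7 and C5. C6 and C4 are both methylene ends. A chain of three methylene groups links C7 to C8. Now compare the two sides of the arrow. C7-C8 and C6-C4 are new bonds. C3-C5 rises to a double bond, while C7-C3, C5-C6 and C8-C4 each drop to a single bond. The product holds a six-membered ring fused to a five-membered ring. The step drawn here, read from left to right, is an intramolecular Diels-Alder reaction. The fusion of the two rings is trans at the saddle point.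

The forecaster reasoned that the ester group on C3 would make the diene somewhat electron rich. It reasoned that the plain alkene C8-C4 would still offer no strong donor-acceptor pairing to ease the barrier. It thought the tether would hold the two pi systems close. It argued that bending the tether into its ring would cost some energy. It expected the barrier of a thermally driven step with an unactivated alkene. For the reaction energy, the forecaster reasoned that trading pi bonds for two new sigma bonds would be downhill. It thought that building the fused framework would give part of that gain back.

One saddle point carries several barrier figures, and all of them are correct. What follows is electronic energy at ωB97M-V/def2-TZVP on geometries from B3LYP-D3(BJ)/def2-SVP in the gas phase wherever nothing else is named, with each barrier counted from the reactant at its lowest located minimum. The calculation arrives at a barrier of 29.1 kcal/mol in electronic energy above the reactant at its lowest located minimum at ωB97M-V/def2-TZVP//B3LYP-D3(BJ)/def2-SVP in the gas phase. The blind forecast of 27.0 kcal/mol for the barrier in electronic energy above the reactant at its lowest located minimum at ωB97M-V/def2-TZVP//B3LYP-D3(BJ)/def2-SVP in the gas phase came out 2.1 kcal/mol too low.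

Now walk through the kinds of energy. Zero-point energy brings a barrier of 29.6 kcal/mol in electronic energy with zero-point energy above the reactant at its lowest located minimum at ωB97M-V/def2-TZVP//B3LYP-D3(BJ)/def2-SVP in the gas phase. Enthalpy brings a barrier of 28.4 kcal/mol in enthalpy above the reactant at its lowest located minimum at ωB97M-V/def2-TZVP//B3LYP-D3(BJ)/def2-SVP in the gas phase. The free energy gives a barrier of 30.9 kcal/mol in free energy (harmonic, 1 atm) above the reactant at its lowest located minimum at ωB97M-V/def2-TZVP//B3LYP-D3(BJ)/def2-SVP in the gas phase. With the low modes treated after Grimme comes a barrier of 30.8 kcal/mol in free energy (low modes after Grimme, 1 atm) above the reactant at its lowest located minimum at ωB97M-V/def2-TZVP//B3LYP-D3(BJ)/def2-SVP in the gas phase. The standard state of a free energy names the reference condition for each species: a fixed pressure for a gas, a fixed concentration for a dissolved species. The molar standard state gives a barrier of 30.9 kcal/mol in free energy (harmonic, 1 M) above the reactant at its lowest located minimum at ωB97M-V/def2-TZVP//B3LYP-D3(BJ)/def2-SVP in the gas phase. With Grimme's low modes it gives a barrier of 30.8 kcal/mol in free energy (low modes after Grimme, 1 M) above the reactant at its lowest located minimum at ωB97M-V/def2-TZVP//B3LYP-D3(BJ)/def2-SVP in the gas phase.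

Next, hold the geometries and change the method. Keeping the structures of the saddle point and of the minima on both sides as B3LYP-D3(BJ)/def2-SVP gave them, the barrier in electronic energy above the reactant at its lowest located minimum in the gas phase is 24.5 kcal/mol at B3LYP-D3(BJ)/def2-SVP, 26.6 kcal/mol at M06-2X/6-31G(d), 28.9 kcal/mol at M06-2X/def2-TZVP and 29.1 kcal/mol at ωB97M-V/def2-TZVP. Against the geometry's own level, going from B3LYP-D3(BJ)/def2-SVP to M06-2X/6-31G(d)//B3LYP-D3(BJ)/def2-SVP, in electronic energy in the gas phase, raises the barrier, counted from the reactant at its lowest located minimum, by 2.1 kcal/mol. Likewise, going from B3LYP-D3(BJ)/def2-SVP to M06-2X/def2-TZVP//B3LYP-D3(BJ)/def2-SVP, in electronic energy in the gas phase, raises the barrier, counted from the reactant at its lowest located minimum, by 4.4 kcal/mol.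

Last comes the product. The step ends with a reaction energy in electronic energy between the minima at the two ends of the path at ωB97M-V/def2-TZVP//B3LYP-D3(BJ)/def2-SVP in the gas phase that comes to -38.5 kcal/mol. It also carries a reaction energy in electronic energy between the minima at the two ends of the path at B3LYP-D3(BJ)/def2-SVP in the gas phase that comes to -34.5 kcal/mol. The calculation adds a reaction energy in electronic energy between the separate, relaxed molecules of the two sides at ωB97M-V/def2-TZVP//B3LYP-D3(BJ)/def2-SVP in the gas phase that comes to -35.6 kcal/mol. Concerning the energy of the whole step, the blind forecast of -38.0 kcal/mol for the reaction energy in electronic energy between the separate, relaxed molecules of the two sides at ωB97M-V/def2-TZVP//B3LYP-D3(BJ)/def2-SVP in the gas phase came out 2.4 kcal/mol too low.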